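`C/[CH:8]=[N+:9](/C)[O-:2].c1ccc([C:4](c2ccccc2)=[S:3])cc1`

At the reacting atoms I see one methyl group and one hydrogen on C8, a second methyl group on N9, and two phenyl rings on C4: `C/[CH:8]=[N+:9](/C)[O-:2].c1ccc([C:4](c2ccccc2)=[S:3])cc1>>C[C@@H:8]1[N:9](C)[O:2][C:4](c2ccccc2)(c2ccccc2)[S:3]1`. As drawn, from left to right, this step is a 1,3-dipolar cycloaddition of a nitrone to a thiocarbonyl group. The other way round in which these two partners could join is not computed here, so this calculation says nothing on which way round is preferred.

The left side holds two separate molecules. The nitrone is an open chain of C8, N9 and O2, with a double bond between C8 and N9, a formal plus charge on N9 and a formal minus charge on O2. The thiocarbonyl partner has a double bond between C4 and S3, and C4 carries S3 and the two phenyl rings, with nothing else on it.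

The right side is one molecule, a saturated five-membered ring running from S3 to C8, N9, O2, C4 and back to S3, with one sulfur, one nitrogen and one oxygen beside two carbons. C8-S3 is a new bond, from the nitrone carbon to the sulfur, and O2-C4 is a new bond, from the nitrone oxygen to the thiocarbonyl carbon. No pair of atoms comes apart, but each partner gives up its double bond: C8-N9 drops to a single bond, and S3-C4 drops to a single bond. The formal charges on N9 and O2 are absent from the product, which is drawn neutral. C4 has four neighbours in the ring compound: O2, S3 and the two phenyl rings. C8 also has four, all different: S3, N9, its methyl group and its hydrogen, and the product is drawn with one configuration at that centre.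

Each reaction energy is taken between the separate, relaxed molecules of the two sides; the comparison is of electronic energies in the gas phase; both levels are run on one set of geometries, from B3LYP-D3(BJ)/def2-SVP. This step's reaction energy is -20.4 kcal/mol at B3LYP-D3(BJ)/def2-SVP and -13.0 kcal/mol at B3LYP-D3(BJ)/def2-TZVP: a shift of +7.4 kcal/mol. Among the 40 steps counted for this class, the median shift is +5.3 kcal/mol, with eight of ten between +4.3 kcal/mol and +7.0 kcal/mol; this step, not one of those counted, lies over that span. For a further step in this class, the estimate of the reaction energy at B3LYP-D3(BJ)/def2-TZVP is the value at B3LYP-D3(BJ)/def2-SVP plus 5.3 kcal/mol, give or take 1.7 kcal/mol (how far that span reaches from its median); such a margin covers the move from one level to the other and says nothing of the error left at the second. On this step: -20.4 kcal/mol plus 5.3 kcal/mol gives -15.1 kcal/mol, where B3LYP-D3(BJ)/def2-TZVP gives -13.0 kcal/mol, a gap of 2.1 kcal/mol, outside the margin. For steps of this kind the more reliable ωB97M-V/def2-TZVP puts the reaction energy about 10 kcal/mol lower than B3LYP-D3(BJ)/def2-TZVP does, which would make it about -23 kcal/mol for this step.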